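Start with what each reacting carbon carries in `c1ccc([C:3]#[N+:7][CH2-:8])cc1.FC(F)(F)OC[C:6]#[CH:5]>>FC(F)(F)OC[C:6]1=[CH:5][C:3](c2ccccc2)=[N:7][CH2:8]1`. One partner is `c1ccc([C:3]#[N+:7][CH2-:8])cc1`. Here C3 bears a phenyl ring and is drawn with a triple bond to N7, which carries the formal plus charge. On its other side N7 is bonded to C8, a plain methylene end with two hydrogens and the formal minus charge. The other partner, `FC(F)(F)OC[C:6]#[CH:5]`, is a terminal alkyne. C5 is its end carbon and bears one hydrogen, while C6 bears a methylene linked through oxygen to a trifluoromethyl group. The phenyl ring therefore sits directly on C3, and the ether side chain sits directly on C6. C5 and C8 carry hydrogens alone.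

As drawn, from left to right, this step is a 1,3-dipolar cycloaddition of a nitrile ylide to an alkyne.

Two new bonds form in this step. C3-C5 forms between the phenyl-bearing carbon of the nitrile ylide and the hydrogen-bearing end of the alkyne. C8-C6 forms between the methylene end of the nitrile ylide and the alkyne carbon that holds the side chain. Now walk round the product, `FC(F)(F)OC[C:6]1=[CH:5][C:3](c2ccccc2)=[N:7][CH2:8]1`: C6, C5, C3, N7, C8 and back to C6. The product holds a five-membered ring with one nitrogen and four carbons. C5, with its one hydrogen, stands between the carbon with the phenyl ring and the carbon with the side chain. C5-C6, drawn triple in the alkyne, stands as a double bond in the product. The link between C3 and N7, drawn triple in the nitrile ylide, is drawn double in the ring, which makes N7 an imine nitrogen. C8 is now a ring methylene, and the product as drawn carries no formal charges. The oxygen, the three fluorines and the phenyl ring are drawn alike on both sides. Every atom of the two partners ends up in the product, with the phenyl ring on C3 and the side chain on C6.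

Energies are electronic, at B3LYP-D3(BJ)/def2-SVP in the gas phase, counted from the complex of the two partners; how far a bond has come means the share made of its change in Wiberg bond order between the path's two ends. This step's barrier is 5.8 kcal/mol and its reaction energy -92.4 kcal/mol. The saddle point has C3-C5 at 2.40 Å (bond order 0.21) and C8-C6 at 2.64 Å (bond order 0.16). At the saddle point the two forming bonds have come 17% of their way on the mean; its class, 207 steps computed alike, has a median of 19%, with eight of ten from 16% to 20%: this step lies at the lower edge of that span, within a point of its end. Cut in two at their median reaction energy, -86.8 kcal/mol, these steps stand so: the more downhill half has its saddle points at a median of 18%, the other half at 19%: within a point of each other: in this class the two halves do not part; this step is of the more downhill half. Three classes, computed alike and ordered by their median reaction energies, each with that median and, behind it, the median of how far the bonds have come at its saddle points: this step's class, 207 steps: -86.8 kcal/mol, 19%; a retro-Diels-Alder loss of dinitrogen from a 3,6-dihydropyridazine to a diene, 337 steps: -31.5 kcal/mol, 39%; a ring opening of an aziridine to an azomethine ylide, 51 steps: -1.2 kcal/mol, 58%. On a next step of this step's class allow for 3 points to either side of the class's median: eight of ten or more of its steps lie within that. At the more reliable ωB97M-V/def2-TZVP the median reaction energy for the ring opening of an aziridine to an azomethine ylide would be about +7 kcal/mol in place of -1.2 kcal/mol, so over half of the steps counted for it are uphill, not downhill.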